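From `CCC(C)(C)[c:5]1[n:2][s:8][c:7](=O)[o:4]1>>CCC(C)(C)[C:5]#[N+:2][S-:8].O=[C:7]=[O:4]` the forecaster reasoned that the contraction of C5-N2 and C7-O4 would be what pays for the loss of two ring bonds. The step drawn here, read from left to right, is a loss of carbon dioxide from a 1,3,4-oxathiazol-2-one to a nitrile sulfide.

The drawing fixes the connections. C5 carries the tertiary alkyl group and is joined to N2 and O4; N2 is joined to S8, S8 to C7, and C7 to O4, and these five atoms make up the ring. C7 also bears a carbonyl oxygen outside the ring. Two bonds break, C5-O4 and S8-C7. On the product side the alkyl group stays on C5, and the chain runs from C5 through N2 to S8, with C5-N2 drawn as a triple bond, a formal positive charge on N2 and a formal negative charge on S8. The other fragment takes C7, O4 and the carbonyl oxygen, with C7-O4 drawn as a double bond.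

The forecaster judged that the two breaking bonds would be unequal. It reasoned that a sulfur bound to a carbonyl carbon would make S8-C7 the longer and weaker bond of the reactant. The forecaster concluded that this bond should stretch further at the transition state and lead the way. It expected C5-O4 to be shorter and more robust, and it judged that this bond would be less extended at the saddle point. The forecaster pictured C5 at that point as having begun to rehybridize toward the linear nitrile geometry. On the energy, the forecaster argued that two lost bonds would be repaid only by a partial triple bond and a cumulated double bond, so the enthalpic barrier should carry the cost. It reasoned that entropy would help as the ring loosened, so the free-energy barrier should stand under the enthalpic one. With both bonds expected to be partly broken, the transition state should stand about midway along the path.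

The optimised structures come next, beginning with the carbon-oxygen ring bond. The calculation places C5-O4 at 1.37 Å at the reactant end of the path and C5-O4 at 2.07 Å at the transition state. The forecast of 1.85 Å for C5-O4 is 0.22 Å shorter than the calculated value. For the sulfur-carbon bond the optimised structures hold S8-C7 at 1.79 Å at the reactant end of the path and S8-C7 at 2.17 Å at the transition state. The forecast of 2.35 Å for S8-C7 is 0.18 Å longer than the calculated value.

Lengths alone leave open how far each bond has come. The charges are IAO charges and the bond orders are of Wiberg's kind, in the IAO basis, at B3LYP-D3(BJ)/def2-SVP. In the ring, the two breaking bonds appear as C5-O4 with a bond order of 0.25 at the transition state and S8-C7 with a bond order of 0.54. C5-O4 has covered 76% of the way to its product bond order, and S8-C7 has covered 48% of the way to its product bond order. The forecast that S8-C7 would lead the way does not hold. On average the two breaking bonds stand at 62% of their change in bond order, with a synchronicity of 0.78 at the transition state. The blind forecast that the transition state would be central does not hold: the transition state is late. On the course of the step, the path runs in one stage, and along the path S8-C7 lags behind C5-O4. Two of the remaining ring bonds appear as C5-N2 with a bond order of 2.30 at the transition state and C7-O4 with a bond order of 1.54.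

The atoms of the ring tell the same events through their charges. Sulfur goes from 0.33 e on S8 at the reactant end of the path to 0.09 e on S8 at the transition state. The ring oxygen that departs with the carbon dioxide goes from -0.30 e on O4 at the reactant end of the path to -0.45 e on O4 at the transition state, and the carbon of that fragment goes from 0.36 e on C7 at the reactant end of the path to 0.51 e on C7 at the transition state.

What remains is the energy of the fragmentation. For these numbers, what follows is free energy (low modes after Grimme, 1 M) at ωB97M-V/def2-TZVP on geometries from B3LYP-D3(BJ)/def2-SVP in the gas phase wherever nothing else is named, with each barrier counted from the minimum at the reactant end of the path. The step as a whole comes with a 12.3 kcal/mol reaction energy in free energy (low modes after Grimme, 1 M) between the minima at the two ends of the path at ωB97M-V/def2-TZVP//B3LYP-D3(BJ)/def2-SVP in the gas phase. The climb to the saddle point comes out as a barrier of 35.2 kcal/mol in free energy (low modes after Grimme, 1 M) above the minimum at the reactant end of the path at ωB97M-V/def2-TZVP//B3LYP-D3(BJ)/def2-SVP in the gas phase. The blind forecast of 31.0 kcal/mol for the barrier in free energy (low modes after Grimme, 1 M) above the minimum at the reactant end of the path at ωB97M-V/def2-TZVP//B3LYP-D3(BJ)/def2-SVP in the gas phase lies 4.2 kcal/mol under the calculated value.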